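`CCC[N+:5]([B-:1](Cl)(Cl)[CH2:6][CH:3]=[CH2:8])=[CH2:4]`

Ring first: B1, N5, C4, C8, C3 and C6 are the six atoms to follow, here in the propyl member, `CCC[N+:5]([B-:1](Cl)(Cl)[CH2:6][CH:3]=[CH2:8])=[CH2:4]>>CCC[N:5]([B:1](Cl)Cl)[CH2:4][CH2:8][CH:3]=[CH2:6]`. At the transition state they form a chair-shaped ring. Going round that ring in the drawing: C8-C4 forms, C6-B1 breaks, C3-C6 gains double-bond character, C8-C3 drops to a single bond and N5-C4 drops to a single bond. The three-carbon chain C6, C3, C8 leaves B1 and ends up on C4 through its other end. The product keeps B1 on N5: `C=CCCN(CCC)B(Cl)Cl`.

The one change: the other member has a tert-butyl group on N5 in place of the propyl group, `[CH2:8]=[CH:3][CH2:6][B-:1](Cl)(Cl)[N+:5](=[CH2:4])C(C)(C)C`. Nothing else in the two drawings differs. N5 is in neither the forming nor the breaking bond, and it stands next to one end of each, C4 on one side and B1 on the other. The varied group sits on that atom.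

Open questions. How high is the barrier in each member? Does the swap on N5 touch C8-C4, at the C4 end, or C6-B1, at the B1 end? Where does each step end?

Ground rules for the energies: the level is ωB97M-V/def2-TZVP//B3LYP-D3(BJ)/def2-SVP in the gas phase, the energies are given in electronic energy and a barrier is counted from the reactant at its lowest located minimum, unless something else is named. On the swap itself, going from the tert-butyl member to the propyl member lowers the barrier in electronic energy above the reactant at its lowest located minimum at ωB97M-V/def2-TZVP//B3LYP-D3(BJ)/def2-SVP in the gas phase by 1.3 kcal/mol, from 10.5 kcal/mol to 9.2 kcal/mol.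

Now each saddle point, bond by bond: C8-C4, with its C4 end bonded to N5, and then C6-B1, with its B1 end bonded to N5. For bond progress, the bond orders are of Wiberg's kind, in the IAO basis, at B3LYP-D3(BJ)/def2-SVP. Setting distance and progress of both bonds side by side, the two members are about the same in the C8-C4 distance, the C6-B1 distance, the share of its change in bond order that C8-C4 has made and the share of its change in bond order that C6-B1 has made, all at the transition state.

Within each saddle point, which of the two bonds has come further? At the transition state of the propyl member, C8-C4 is further along than C6-B1. Now the tert-butyl member: at the transition state of the tert-butyl member, C6-B1 is less advanced than C8-C4. Placed along the path, the transition state is early in both members.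

Where does each step end? The reaction energy in electronic energy between the reactant and the product, each at its lowest located minimum at ωB97M-V/def2-TZVP//B3LYP-D3(BJ)/def2-SVP in the gas phase for the tert-butyl member, -17.4 kcal/mol, is higher than that for the propyl member, -19.7 kcal/mol.

Last, the same pair of members at the level used for the geometries: the barrier in electronic energy above the reactant at its lowest located minimum at B3LYP-D3(BJ)/def2-SVP in the gas phase for the tert-butyl member, 7.9 kcal/mol, is higher than that for the propyl member, 6.5 kcal/mol.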